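`N(C(=O)Nc1ccc(C(F)(F)F)cc1)c1c[cH:5][c:8](cc1)[C:4](=[O:2])[N:10]1[CH2:3]C[CH2:6][C@H:1]1[C:9](=O)[O:7]C`

We start with the rings. A pyrrolidine ring holds N10 and C1, and C1 carries a methyl ester through C9. N10 also carries the carbonyl carbon C4, and C4 is bonded to C8 of a benzene ring. At the para position of that ring, a urea leads to a second benzene ring, which ends in a trifluoromethyl group.

`N(C(=O)Nc1ccc(C(F)(F)F)cc1)c1c[cH:5][c:8](cc1)[C:4](=[O:2])[N:10]1[CH2:3]C[CH2:6][C@H:1]1[C:9](=O)[O:7]C`

The moving part is C4-N10, and we write its neighbours on the board: O2 and C8 on C4, then C3 and C1 on N10. C3 is a ring methylene, and C1 is the ring carbon bearing the ester. The step is a rotation about the bond from carbon to nitrogen of a tertiary amide. Both ends of the step share the same drawing, with every bond kept. Both energies and geometries are those of OrbMol v2, which is a neural network potential.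

The forecaster began from the axis C4-N10, which joins an aryl-bearing carbonyl to the ring nitrogen of a proline ester, and reasoned that turning it had to break the donation of the nitrogen lone pair into the carbonyl. The ring nitrogen seemed a good donor, which argued for a fairly high barrier. The aryl group argued the other way, for it already fed the carbonyl, and the urea nitrogen at the para position made that carbonyl a poorer acceptor still. With nothing polar around the molecule in the gas phase to stabilise the amide ground state, the forecaster placed the barrier below that of a simple acetyl analogue. For the two ends, the forecaster saw O2 facing C3 at the start, with the aryl ring beside the crowded C1, and judged the end modestly lower, with the aryl ring beside plain C3 and the amide oxygen able to interact with the ester carbon C9, though dipole effects limited the gap. At the saddle point, the nitrogen was thought to pyramidalise and lose conjugation, and the axis to stretch accordingly.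

Now we put the calculation on the board. The potential mimics ωB97M-V in def2-TZVPD. We take the energies first. Numbers mean gas-phase electronic energy, measured from the starting minimum. The path takes a climb of 12.5 kcal/mol to the saddle point. One starting conformer underlies the barrier. The guess of 14.5 kcal/mol for the barrier proved 2.0 kcal/mol too high. The end lies 1.7 kcal/mol above the start, and we read off a barrier of 10.8 kcal/mol for the way back. For the end minus the start the guess was -1.0 kcal/mol, 2.7 kcal/mol too low.

Next we turn to the geometry. C4-N10 stands at 1.44 Å in the transition structure, against 1.36 Å in the first minimum and 1.36 Å in the second minimum. The guess of 1.44 Å for the axis at the transition state met the computed value. In the first minimum C4-O2 is 1.22 Å, at the transition state 1.21 Å, in the second minimum 1.22 Å. The sum of the three bond angles at N10 moves from 357° through about 335° at the saddle to 358°.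

Now we follow the oxygen along the path. The side of O2 is held by C3 in the first minimum and by C1 in the second minimum. The torsion O2-C4-N10-C3 moves from about 0° in the first minimum to 56° in the transition state and to about 160° in the second minimum. The torsion O2-C4-N10-C1 is about -160° in the first minimum, -64° in the transition state and about 0° in the second minimum. At the transition state C3 and C1 straddle the carbonyl plane and lean toward O2.

Other parts of the molecule ride along with the axis. C9-C1 turns as well on the way. The torsion angle O7-C9-C1-C6 passes from about -85° through -169° in the transition structure to about 125°. The group joined through C4-C8 turns as well. In the first minimum the departure from flat about C4-C8 is about 55°, at the saddle point about 0°, in the second minimum about 55°.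

Last, we mark the limit of this path on the board. Only one of the two paths over the top was calculated.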